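Good morning, everyone, and keep the reaction in front of you while we go through what sits on its reacting atoms: `FC(F)(F)c1cccc([C:9]2=[CH:6][CH:5]=[CH:3][C@H:2]2[SiH3:8])c1>>FC(F)(F)c1cccc([C:9]2=[CH:2][C@H:3]([SiH3:8])[CH:5]=[CH:6]2)c1`. Look at C2 on the left-hand side. What does it carry? A silyl group, attached through Si8, and one hydrogen, which makes C2 the one saturated carbon of the ring. Its two ring neighbours are C3 and C9. C3 carries one hydrogen and no other group. C9 carries no hydrogen; its substituent is a benzene ring with a trifluoromethyl group at a meta position. C5 and C6 each carry one hydrogen. What does the ring look like as a whole? You have a five-membered carbon ring, and in the reactant its two double bonds are C3-C5 and C6-C9.

The step drawn here, read from left to right, is a [1,5]-sigmatropic shift of a silyl group around a cyclopentadiene ring.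

What has to change to get from the left side to the right? Start with the silicon. Si8-C2 breaks, and a new bond, Si8-C3, forms. That is one bond formed and one broken, and Si8 ends up on the ring neighbour that carried only a hydrogen. And the double bonds? C3-C5 drops to a single bond, and C6-C9 drops to a single bond. C2-C9 rises to a double bond, and C5-C6 rises to a double bond.

Now read the product as you read the reactant. C3 is the saturated carbon there, carrying the silyl group and its hydrogen, with C2 and C5 as its ring neighbours. C2 keeps its hydrogen and is now doubly bonded to C9. C9 keeps the substituted benzene ring, and C2 now stands between C9 and the carbon that bears silicon. The ring still has five carbons and two double bonds, and the trifluoromethyl group is the same on both sides.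

Where, between these two ends, does the saddle point stand, and where does this step stand among the others of its class?

Energies are electronic, at B3LYP-D3(BJ)/def2-SVP in the gas phase, counted from the minimum at the reactant end of the path; how far a bond has come means the share made of its change in Wiberg bond order between the path's two ends. 14.6 kcal/mol up to the saddle point, +1.8 kcal/mol from end to end of the path. The saddle point has Si8-C3 at 2.14 Å (bond order 0.44) and Si8-C2 at 2.16 Å (bond order 0.42). There the two forming and breaking bonds have come 52% of their way on the mean; in its class, 152 steps computed alike, the median is 51% and eight of ten lie between 49% and 54%: this step lies inside that span. Cut in two at their median reaction energy, +1.4 kcal/mol, these steps part so: the half with the lower reaction energies has its saddle points at a median of 50%, the other half at 52%: in this class the bonds have come less far at the saddle points of the steps with the lower reaction energies; this step is of the half with the higher reaction energies. Over 87 classes computed alike the classes' saddle points lie at a median of 27% in the most downhill third of the classes, by their median reaction energies (-107.9 kcal/mol to -31.5 kcal/mol), of 39% in the middle third and of 51% in the third at the uphill end (-9.5 kcal/mol to +39.7 kcal/mol); this step's class, at +1.4 kcal/mol, stands in the last third; for related steps textbooks know this direction, the more downhill the earlier the saddle point, as the Hammond postulate. On a next step of this step's class allow for 3 points to either side of the class's median: eight of ten or more of its steps lie within that; less far the lower that next step's reaction energy.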